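How do I read the step of this triazine with this alkyne from its structures, and what barrier does it carry?

Start with the drawing: `COC(=O)[c:8]1nc[cH:9][n:3][n:5]1.CCO[C:7]#[CH:4]>>CCO[c:7]1[c:8](C(=O)OC)nc[cH:9][cH:4]1.[N:3]#[N:5]`. The triazine `COC(=O)[c:8]1nc[cH:9][n:3][n:5]1` is a six-membered ring with three nitrogen atoms. An ester group sits on C8, whose ring neighbours are N5 and an unlabelled nitrogen atom. C9, across the ring from C8, carries a hydrogen, and its neighbour N3 is bonded to N5. The partner `[CH:4]#[C:7]OCC` is a terminal alkyne: C7 carries an ethoxy group through its oxygen atom, and C4 carries a hydrogen.

The step drawn here, read from left to right, is a Diels-Alder reaction of a triazine or pyridazine with an alkyne in which dinitrogen leaves in the same kinetic step. From the saddle point the path followed at this level leads down to the aromatic ring and dinitrogen and passes the bicyclic adduct's geometry without stopping at a minimum.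

Now the bonds that change. Two bonds form and two break. C8-C7 forms between the ring carbon with the ester group and the alkyne carbon with the ethoxy group. C9-C4 forms between the two carbons that carry hydrogen. On the nitrogen side of the ring, C8-N5 breaks and N3-C9 breaks. N3 and N5, bonded to each other, leave the ring as dinitrogen, `N#N`. What is new in `CCO[c:7]1[cH:4][cH:9]cn[c:8]1C(=O)OC` is a six-membered ring with one nitrogen atom, in which C7 and C4, joined by a triple bond in the alkyne, are ring neighbours. C7 now bears the ethoxy group and stands next to C8 with its ester group, while C4 and C9 each bear a hydrogen.

In this class two molecules meet at the saddle point; level, geometries and harmonic frequencies: B3LYP-D3(BJ)/def2-SVP; ideal gases, 298.15 K, 1 atm each; barriers count from the separated molecules. Zero-point energy, thermal enthalpy and entropy all change on the way up; the first two changes, and minus the temperature times the third, make the electronic barrier a free energy of activation. The electronic barrier of this step, 13.0 kcal/mol, becomes 27.6 kcal/mol in free energy: the correction amounts to +14.6 kcal/mol. Taken alone the entropy term amounts to +14.5 kcal/mol; joining two freely moving molecules into one unit at the saddle point trades translation and rotation for vibration. Four in five of 40 counted steps of the class show a correction from +12.2 kcal/mol to +14.7 kcal/mol, median +13.8 kcal/mol; this step's correction lies inside that range. On a further step of the class add 13.8 kcal/mol to the electronic barrier and keep a margin of 1.6 kcal/mol: that held in at least four of five counted steps. The rule's answer for this step is 26.8 kcal/mol, the calculated barrier 27.6 kcal/mol; they part by 0.8 kcal/mol: inside the margin. B3LYP-D3(BJ)/def2-SVP puts this step's electronic barrier too low: on the same geometries ωB97M-V/def2-TZVP gives 20.8 kcal/mol.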